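Here is the step on the board today: `CC[C:1]([CH:9]=[CH2:2])=[CH2:5].CC/[CH:7]=[N:6]/C>>CC[C:1]1=[CH:9][CH2:2][N:6](C)[C@H:7](CC)[CH2:5]1`. The forecaster's first thought was that this pair would be weakly matched. The step drawn here, read from left to right, is a hetero-Diels-Alder reaction of a diene with a heterodienophile. Partner A is `[CH2:2]=[CH:9][C:1](=[CH2:5])CC`, which bears C1, C2, C5 and C9, and partner B is `CC/[CH:7]=[N:6]/C`, which bears N6 and C7.

Now follow that first thought, as you would at your desk with nothing but the drawing. What did the forecaster see in partner B? The forecaster reasoned that a neutral imine with alkyl groups alone would have no strong electron-withdrawing group to lower its acceptor orbital. It judged the ethyl group of partner A to be a mild donor and nothing stronger. How high should the barrier be, then? The forecaster expected a barrier well above those of activated dienophiles.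

Which end should bond more readily? The forecaster reasoned from polarity. It argued that the ethyl group on C1 would enlarge the donor coefficient at the neighbouring terminus C5. It pictured C7 as the electrophilic end of the carbon-nitrogen double bond. N6, with its lone pair, should be the less electrophilic end. So C5-C7 should be the shorter forming contact at the transition state, and C2-N6 should stay noticeably longer. The forecaster thought the methyl group on N6 would lengthen C2-N6 further. And the look of the transition state? The forecaster reasoned that a high barrier and a moderately exothermic reaction would put the transition state midway along the path.

Now open the calculation, and begin with the shape of the path: the path has a single stage. For everything below, the level is ωB97M-V/def2-TZVP//B3LYP-D3(BJ)/def2-SVP in the gas phase, the energies are given in electronic energy and a barrier is counted from the separated molecules, unless something else is named.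

What does it cost to bend the two molecules into place? The electronic distortion energy of partner B at B3LYP-D3(BJ)/def2-SVP in the gas phase, 9.3 kcal/mol, is smaller than that of partner A, 23.2 kcal/mol. Set the parts of the climb side by side: the 23.2 kcal/mol of electronic energy to distort partner A, the 9.3 kcal/mol of electronic energy to distort partner B and the electronic interaction energy of -13.4 kcal/mol between them add up to the barrier of 19.1 kcal/mol in electronic energy above the separated molecules at B3LYP-D3(BJ)/def2-SVP in the gas phase.

And the barrier itself? The calculation arrives at a barrier of 24.8 kcal/mol above the separated molecules, in electronic energy at ωB97M-V/def2-TZVP//B3LYP-D3(BJ)/def2-SVP in the gas phase. The blind forecast of 31.0 kcal/mol for the barrier in electronic energy above the separated molecules at ωB97M-V/def2-TZVP//B3LYP-D3(BJ)/def2-SVP in the gas phase turned out 6.2 kcal/mol too high.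

What about the far end of the step? For the whole step the calculation gives a reaction energy of -32.6 kcal/mol between the separate, relaxed molecules of the two sides, in electronic energy at ωB97M-V/def2-TZVP//B3LYP-D3(BJ)/def2-SVP in the gas phase. Which orbital pair stands closest? The gap from the HOMO of partner A to the LUMO of partner B at B3LYP-D3(BJ)/def2-SVP, 6.4 eV, is larger than the gap from the HOMO of partner B to the LUMO of partner A at B3LYP-D3(BJ)/def2-SVP, 5.9 eV.

Now you can turn to the two contacts. Take the carbon-carbon contact. The path ends with C5-C7 at 1.55 Å at the product end of the path, and the transition state holds C5-C7 at 2.35 Å at the transition state. The forecast of 2.15 Å for C5-C7 turned out 0.20 Å too short.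

The other contact runs to nitrogen. The same reading gives C2-N6 at 1.47 Å at the product end of the path, and then C2-N6 at 1.98 Å at the transition state. The forecast of 2.35 Å for C2-N6 turned out 0.37 Å too long.

Which motion carries the molecules across the top? The transition state has a single imaginary frequency of 493i cm-1, and of the stretching of the two forming bonds in the imaginary mode, C2-N6 makes up 65%.

One last question for you: how far have the bonds come? By bond order is meant the Wiberg bond order in the IAO basis, by charge the IAO charge, at B3LYP-D3(BJ)/def2-SVP. The optimised structure carries a bond order of 0.31 for C5-C7 at the transition state and a bond order of 0.46 for C2-N6. The old carbon-nitrogen double bond stands at a bond order of 1.54 for C7-N6. C5-C7 has covered 32% of the way to its product bond order, and C2-N6 has covered 46% of the way to its product bond order. The two forming bonds have made 39% of their change in bond order on average. The blind forecast that the transition state would be central does not hold: this is an early transition state.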